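`O=c1o[c:8](-c2ccccc2)[cH:9][cH:3][cH:4]1.OC[C:1]#[CH:6]>>O=C1O[C@:8]2(c3ccccc3)[CH:9]=[CH:3][C@H:4]1[CH:6]=[C:1]2CO`

`O=c1o[c:8](-c2ccccc2)[cH:9][cH:3][cH:4]1.Cl[C:1]#[CH:6]>>O=C1O[C@@:8]2(c3ccccc3)[CH:9]=[CH:3][C@@H:4]1[CH:6]=[C:1]2Cl`

One class holds both reactions shown: taken from left to right as drawn, either one is a Diels-Alder reaction of a 2-pyrone with an alkyne.

The hydroxymethyl member and the chloro member share one molecule on the left-hand side: the pyrone, a six-membered ring of the ring oxygen, the carbonyl carbon, C4, C3, C9 and C8, with a phenyl group on C8. Beside it stands an alkyne, C1 triple-bonded to C6, with hydrogen on C6. The right-hand side of each reaction is one molecule, a bridged bicycle with C8 and C4 as bridgeheads, linked by three two-atom bridges: C9 and C3, C1 and C6, and the ring oxygen with the carbonyl carbon. In both members the new bonds are C4-C6 and C8-C1. Every atom pair bonded on the left-hand side stays bonded on the right-hand side, so two bonds form and none breaks. C4-C3 drops to a single bond, C9-C8 drops to a single bond, C3-C9 rises to a double bond, and C6-C1, triple on the left, is a double bond on the right. The one group changed is the substituent on C1: a hydroxymethyl group in the hydroxymethyl member, a chlorine atom in the chloro member. On both sides it sits on C1, an atom whose bonds change; on the right C1 is bonded to the bridgehead C8. In the hydroxymethyl member the methylene carbon is attached to C1 and the hydroxyl oxygen lies one atom further off.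

Structures are not part of the comparison: reactants and products are the gas-phase ones in both media; which member has the lower, that is the more negative, reaction energy is said only for differences above 1.0 kcal/mol; one definition serves both members: right-hand side less left-hand side, taken between the separate, relaxed molecules of the two sides; what is compared throughout is the electronic reaction energy at B3LYP-D3(BJ)/def2-SVP.

For the reaction energy in the gas phase the calculation returns -33.9 kcal/mol for the hydroxymethyl member and -37.3 kcal/mol for the chloro member: the chloro member is lower in reaction energy by 3.4 kcal/mol.

In a conductor-like polarizable continuum model of toluene, -32.5 kcal/mol is computed as the reaction energy of the hydroxymethyl member, -36.4 kcal/mol as that of the chloro member; the two differ by 3.9 kcal/mol, with the chloro member the lower.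

The difference, the chloro member's reaction energy less the hydroxymethyl member's, is itself a reaction energy: that of a formal exchange, the chloro member's reaction run forwards and the hydroxymethyl member's run backwards.

The hydroxymethyl member's reaction energy shifts by +1.4 kcal/mol between the gas phase and the conductor-like model of toluene; the chloro member's shifts by +0.9 kcal/mol; the difference between the two changes by 0.5 kcal/mol, from -3.4 kcal/mol to -3.9 kcal/mol.

The count for this class covers 533 pairs built from 315 reactions: by size, reaction energies shift by 1.1 kcal/mol in the median and differences change by 0.3 kcal/mol; eight in ten differences change by no more than 0.5 kcal/mol; ranking is possible in the gas phase for 414 pairs: in the conductor-like model of toluene the ranking comes out the same in 395, opposite in none, too close to call in 19; this pair was itself counted.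

For one more pair from the class, estimate the difference in the conductor-like model of toluene by the one in the gas phase; eight times out of ten the two lie within 0.5 kcal/mol; the ranking is kept in 395 of 414 ranked pairs; one reaction energy alone shifts by 1.1 kcal/mol in the median, at least double the 0.3 kcal/mol of a difference; agreement between the two settings is counted; the accuracy of the continuum model is a separate matter.

In this pair the difference changes by 0.5 kcal/mol, within the rule's 0.5 kcal/mol; in the gas phase as in the conductor-like model of toluene, the lower reaction energy belongs to the chloro member.

How often such an estimate holds was counted on some computed cases of the class; for further cases it may hold less often.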